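`O=[C:4]=[O:6].C=C[CH:2](C)[NH2:7]`

Two bonds have to form, C4-H2 and O6-H7, and two have to break, C2-H2 and N7-H7. The reactants are `O=[C:4]=[O:6]` and `C=C[CH:2](C)[NH2:7]`; the products are `O=[CH:4][OH:6]` and `[H]/[N:7]=[C:2](/C)C=C`. In the amine, C2 carries a methyl group, a vinyl group, the amino nitrogen N7 and the hydrogen H2, while H7 sits on N7. In the other reactant, C4 is doubly bonded to O6 and to a second oxygen. In the products, the former H2 stands on C4 and the former H7 on O6. C2-N7 rises to a double bond, and C4-O6 drops to a single bond. The reacting atoms C2, H2, C4, O6, H7 and N7 form a ring of six atoms at the transition state. Two hydrogens change partners within one step, one between two carbons and one between nitrogen and oxygen. How far has each of the two transfers come at the saddle point? How high is the barrier, and how do the two sides compare in energy?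

The RGD1 data set gives the saddle point and the energies: electronic energies at B3LYP-D3/TZVP in the gas phase, each side as the set optimised it, each molecule on its own. Ours, on the set's geometries, are the bond orders (Wiberg, IAO basis) and the IAO charges, at B3LYP-D3(BJ)/def2-SVP. The set assigned the saddle point to this reaction with a trained classifier, and it reports no path followed from it at a DFT level.

The optimised saddle point has 1.19 Å for C4-H2 and 1.77 Å for O6-H7 and 1.89 Å for C2-H2 and 1.04 Å for N7-H7 at the transition state. The bond orders address the carbon-to-carbon transfer of H2: C2-H2 has made 83% of its change in bond order, and C4-H2 has made 80% of its change in bond order. For this pair, C2-H2 and C4-H2 are about equally far along at the transition state. The transfer of H7 gives different shares: N7-H7 has made 17% of its change in bond order at the transition state, and O6-H7 has made 13% of its change in bond order. Comparing the two breaking bonds, C2-H2 is further along than N7-H7 at the transition state; comparing the two forming bonds, at the transition state, O6-H7 is less advanced than C4-H2. The two bonds that only change their order are described by a C2-N7 bond order of 1.45 at the transition state and a C4-O6 bond order of 1.48. How evenly is the change spread over the ring? The computed measure is a synchronicity of 0.54 at the transition state. Where does the saddle point stand between the two sides? Here on average the four forming and breaking bonds stand at 48% of their change in bond order at the transition state, and the transition state is central. Now the energies. The calculation finds a 39.6 kcal/mol barrier above the separate reactants. The comparison of the two sides is a reaction energy that comes to 27.1 kcal/mol. For the back reaction, in which the acid returns both hydrogens to the imine, there remains a 12.5 kcal/mol reverse barrier above the separate products. A second calculation, at the more reliable ωB97M-V/def2-TZVP//B3LYP-D3(BJ)/def2-SVP and with each molecule at its lowest located minimum, gives this step a forward barrier of 47.4 kcal/mol.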